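What changes between the two sides of `C[C:9](C)=[S+:5][O-:8].c1cncc([C:2]#[CH:3])c1>>C[C:9]1(C)[S:5][O:8][C:2](c2cccnc2)=[CH:3]1`, and what can I carry over to a further step of the same class?

Start with the bonds: C9-C3 and O8-C2 are the two to be made, while the double bond C9-S5 drops to a single bond. The step drawn here, read from left to right, is a 1,3-dipolar cycloaddition of a sulfine (a thiocarbonyl oxide) to an alkyne.

On the left stands the sulfine `C[C:9](C)=[S+:5][O-:8]`. C9 carries two methyl groups and is double-bonded to S5; S5 bears the formal positive charge and O8 the formal negative charge. Its partner `[CH:3]#[C:2]c1cccnc1` is a pyridine with an ethynyl group on the ring carbon meta to the nitrogen. In that alkyne, C2 is attached to the pyridine ring, and C3 is the terminal carbon with one hydrogen.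

On the right stands a single molecule, `C[C:9]1(C)[CH:3]=[C:2](c2cccnc2)[O:8][S:5]1`, with a ring of five atoms in the order C9, S5, O8, C2, C3. S5 and O8 are formally neutral in it. The triple bond C3-C2 of the alkyne is a double bond in the ring, with the hydrogen still on C3 and the pyridine ring still on C2. The two methyl groups stand on C9, now a ring carbon between S5 and C3.

By reaction energy is meant the difference between the separate, relaxed molecules of the two sides; the geometries come from B3LYP-D3(BJ)/def2-SVP and stay the same at both levels; electronic energies in the gas phase are used throughout. This step's reaction energy reads -60.0 kcal/mol at B3LYP-D3(BJ)/def2-SVP and -48.8 kcal/mol at ωB97M-V/def2-TZVP: a shift of +11.2 kcal/mol. For this class (679 counted steps), the median shift is +11.6 kcal/mol, with eight of ten between +9.0 kcal/mol and +13.7 kcal/mol; this step is among those counted and lies inside that span. For a further step of this class, add 11.6 kcal/mol to the value at B3LYP-D3(BJ)/def2-SVP, and the result estimates its reaction energy at ωB97M-V/def2-TZVP, with a margin of 2.6 kcal/mol (how far the span above reaches from its median); the margin is on the shift between the two levels alone, not on how accurate either level is. For this step the rule yields -60.0 kcal/mol plus 11.6 kcal/mol, that is -48.4 kcal/mol; the value computed at ωB97M-V/def2-TZVP is -48.8 kcal/mol, 0.4 kcal/mol away, inside the margin.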